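Let us start with what the drawing shows. The reactant is `O=CCNC=O`, written with labels as `O=CC[NH:5][CH:1]=O`. N5 carries H5, and it is bonded to C1, the carbon of a formyl group; C1 in turn carries H1 and a doubly bonded oxygen. On its other side N5 holds a methylene group that leads on to an aldehyde, and that arm appears unchanged in the products.

The products are `[H][H]` and `O=[C:1]=[N:5]CC=O`. We read the changes off directly. N5-H5 breaks. C1-H1 breaks. H5-H1 forms, and the two hydrogens leave as one molecule. N5-C1, drawn single in the reactant, rises to a double bond, so C1 ends up doubly bonded to nitrogen on one side and to oxygen on the other.

At the saddle point the reacting atoms N5, H5, H1 and C1 form a ring of four atoms. The saddle point and the minima on both sides of it were optimised at B3LYP-D3(BJ)/def2-SVP in the gas phase; every other level we write up is a single point on those geometries.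

Now the questions go on the board. How high is the barrier for pushing two hydrogens off neighbouring atoms through this ring? What do the other levels give for it? And what does the step cost from one end of the path to the other?

One convention before any energy: unless something else is named, an energy here is an electronic energy at B3LYP-D3(BJ)/def2-SVP in the gas phase, and a barrier is counted from the minimum at the reactant end of the path.

For the climb, the barrier in electronic energy above the minimum at the reactant end of the path in the gas phase, always with the saddle point and the minima on both sides as optimised at B3LYP-D3(BJ)/def2-SVP, comes to 84.1 kcal/mol at B3LYP-D3(BJ)/def2-SVP, 84.6 kcal/mol at B3LYP/def2-SVP and 88.7 kcal/mol at M06-2X/def2-TZVP.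

Next, the two ends of the path. At the geometry's own level we have a reaction energy of 25.7 kcal/mol in electronic energy between the minima at the two ends of the path at B3LYP-D3(BJ)/def2-SVP in the gas phase. With the dispersion term left out, we write down a reaction energy of 25.2 kcal/mol in electronic energy between the minima at the two ends of the path at B3LYP/def2-SVP//B3LYP-D3(BJ)/def2-SVP in the gas phase. The third entry in this column is a reaction energy of 26.2 kcal/mol in electronic energy between the minima at the two ends of the path at M06-2X/def2-TZVP//B3LYP-D3(BJ)/def2-SVP in the gas phase.

Last, the shifts of the barrier against the geometry's own level, in the same order. We note that going from B3LYP-D3(BJ)/def2-SVP to B3LYP/def2-SVP//B3LYP-D3(BJ)/def2-SVP, in electronic energy in the gas phase, moves the barrier, counted from the minimum at the reactant end of the path, by 0.5 kcal/mol, which counts as about the same. For the remaining level, going from B3LYP-D3(BJ)/def2-SVP to M06-2X/def2-TZVP//B3LYP-D3(BJ)/def2-SVP, in electronic energy in the gas phase, raises the barrier, counted from the minimum at the reactant end of the path, by 4.7 kcal/mol.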